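`Cl[C:10](=[CH2:1])/[CH:6]=[CH:7]\[CH:8]=[CH:11]/[CH3:5]>>Cl/[C:10]([CH3:1])=[CH:6]/[CH:7]=[CH:8]\[CH:11]=[CH2:5]`

`C[Si](C)(C)[C:10](=[CH2:1])/[CH:6]=[CH:7]\[CH:8]=[CH:11]/[CH3:5]>>C[Si](C)(C)/[C:10]([CH3:1])=[CH:6]/[CH:7]=[CH:8]\[CH:11]=[CH2:5]`

The two reactions drawn here belong to one class: read from left to right, each is a [1,7]-sigmatropic hydrogen shift.

The chloro member and the trimethylsilyl member share one open chain of seven carbons, running C1, C10, C6, C7, C8, C11, C5. Each starting molecule is a triene with three alternating double bonds: C1 is a methylene end, double-bonded to C10, and C5 is a methyl end that carries H5. In both members the H5-C5 bond breaks and the H5-C1 bond forms in the same step, so this hydrogen passes from one end of the chain to the other. The chain's own bonds change with it: C10-C1 drops to a single bond, C6-C10 rises to a double bond, C7-C6 drops to a single bond, C8-C7 rises to a double bond, C11-C8 drops to a single bond, and C5-C11 rises to a double bond. The one group that is changed sits on C10: a chlorine atom in the chloro member, a silicon carrying three methyl groups in the trimethylsilyl member. C10 makes and breaks no bond to hydrogen; it stands right next to C1, the carbon that takes up H5. Each product is a triene again, with C5 as the methylene end, C1 as a methyl group on C10, and the chlorine or the trimethylsilyl group still on C10.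

A barrier means, for both members, the height above the reactant at its lowest located minimum; each structure is the one optimised at B3LYP-D3(BJ)/def2-SVP, whatever the level of its energy; the barriers are given in electronic energy, in the gas phase; at 1.0 kcal/mol or less a gap counts as too close to call.

The barriers at B3LYP-D3(BJ)/def2-SVP are 19.3 kcal/mol for the chloro member and 19.5 kcal/mol for the trimethylsilyl member: 0.2 kcal/mol apart, and so too close to call.

At B3LYP-D3(BJ)/def2-TZVP one finds a barrier of 20.5 kcal/mol for the chloro member and of 21.8 kcal/mol for the trimethylsilyl member: the two lie 1.3 kcal/mol apart, and the chloro member has the lower barrier.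

Going from B3LYP-D3(BJ)/def2-SVP to B3LYP-D3(BJ)/def2-TZVP, the barrier of the chloro member moves by +1.2 kcal/mol, that of the trimethylsilyl member by +2.3 kcal/mol; taken as the trimethylsilyl member's barrier less the chloro member's, the gap is +0.2 kcal/mol at B3LYP-D3(BJ)/def2-SVP and +1.3 kcal/mol at B3LYP-D3(BJ)/def2-TZVP, a move of 1.1 kcal/mol.

Over 164 counted pairs, made of 66 reactions of this class, 2.1 kcal/mol is the median size of a barrier's move and 0.2 kcal/mol that of a gap's; eight of ten gaps move by 0.4 kcal/mol or less; among the 102 pairs with a called gap at B3LYP-D3(BJ)/def2-SVP the order is the same at B3LYP-D3(BJ)/def2-TZVP for 89, the other way round for none and too close to call for 13; the count takes in this pair too.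

When a further pair of the class is taken up, carry the gap over from B3LYP-D3(BJ)/def2-SVP to B3LYP-D3(BJ)/def2-TZVP unchanged and allow 0.4 kcal/mol, which covers eight cases of ten; a barrier by itself moves by 2.1 kcal/mol in the median, at least twice as far as a gap (0.2 kcal/mol); what is counted is what the change of level does to a pair's gap, not the error of either level.

With 1.1 kcal/mol, the move of this pair's gap lies beyond the allowance of 0.4 kcal/mol; at B3LYP-D3(BJ)/def2-SVP the two are too close to call; at B3LYP-D3(BJ)/def2-TZVP the chloro member has the lower barrier.

How often such an estimate holds was counted on some computed cases of the class; for further cases it may hold less often.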